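The forecaster could see the structures, the bonds that change, the level and the medium, and it could see no number of the calculation. Everything it said came before any energy or length was known.

What is on the page? The step as drawn is `COC[NH2+:1][BH3-:6].CC(C)(Cl)[CH:3]=[O:8]>>COC[NH:1][BH2:6].CC(C)(Cl)[CH2:3][OH:8]`.

The step drawn here, read from left to right, is a transfer of two hydrogens from an amine borane to a carbonyl group.

Partner A is `[BH3-:6][NH2+:1]COC`, which bears N1, H6, B6 and H1, and partner B is `CC(C)(Cl)[CH:3]=[O:8]`, which bears C3 and O8. In partner A, H6 sits on B6 and H1 sits on N1, and N1 also carries the methoxymethyl group. In partner B, the carbon next to C3 carries a chlorine and two methyl groups. H6-C3 and H1-O8 form, B6-H6 and H1-N1 break, and C3-O8 drops to a single bond.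

What barrier should a reader of these structures name? The forecaster reasoned that complementary polarity in the paired bonds would keep charge separation in check. It reasoned that the chlorine would make C3 a better hydride acceptor. The forecaster thought that the methoxymethyl group would pull electron density from N1. That pull should ease the proton transfer and should slightly weaken the hydridic character of the boron hydrogens. It concluded that these effects would roughly balance. The barrier would also have to carry the cost of organizing the cyclic arrangement.

What should the transition state look like? The forecaster expected a stretched H1-N1 and a forming H1-O8 that would still be long. It expected B6-H6 to be the bond further on its way to breaking. It concluded that averaging the two events would place the transition state centrally between complex and product.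

How high is the barrier, then? The setting, unless another is named: free energy (low modes after Grimme, 1 atm), ωB97M-V/def2-TZVP//B3LYP-D3(BJ)/def2-SVP, the gas phase, with a barrier measured from the complex of the two partners. The calculation gives a barrier of 10.7 kcal/mol at ωB97M-V/def2-TZVP//B3LYP-D3(BJ)/def2-SVP in the gas phase, in free energy (low modes after Grimme, 1 atm), above the complex of the two partners. The blind forecast of 22.0 kcal/mol for the barrier in free energy (low modes after Grimme, 1 atm) above the complex of the two partners at ωB97M-V/def2-TZVP//B3LYP-D3(BJ)/def2-SVP in the gas phase was 11.3 kcal/mol too high. The path as a whole closes with a -21.2 kcal/mol reaction energy at ωB97M-V/def2-TZVP//B3LYP-D3(BJ)/def2-SVP in the gas phase, in free energy (low modes after Grimme, 1 atm), between the minima at the two ends of the path.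

What does reaching the saddle point cost each partner? The electronic distortion energy of partner A at B3LYP-D3(BJ)/def2-SVP in the gas phase, 15.3 kcal/mol, is larger than that of partner B, 12.4 kcal/mol. Against this stands an electronic interaction energy of -29.9 kcal/mol between the two distorted partners at the transition state at B3LYP-D3(BJ)/def2-SVP in the gas phase.

Where does H1 stand at that point? It starts out bonded to N1, with H1-N1 measuring 1.03 Å at the reactant end of the path, and the optimised structure then has H1-N1 measuring 1.11 Å at the transition state. The forecast of 1.12 Å for H1-N1 was 0.01 Å too long, which counts as a hit.

And on the oxygen side? The same structure shows H1-O8 measuring 1.44 Å. The forecast of 1.55 Å for H1-O8 was 0.11 Å too long. The finished bond comes to H1-O8 measuring 0.97 Å at the product end of the path.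

What of H6, the other hydrogen on the move? On boron the calculation starts from B6-H6 measuring 1.23 Å at the reactant end of the path and arrives at B6-H6 measuring 1.34 Å at the transition state. On the carbon side the structure has H6-C3 measuring 1.45 Å, and the path ends with H6-C3 measuring 1.11 Å at the product end of the path.

Has charge moved between the partners by then? The charges are IAO charges and the bond orders are of Wiberg's kind, in the IAO basis, at B3LYP-D3(BJ)/def2-SVP. Partner A has given up 0.26 e of charge at the transition state, and partner B has taken up 0.26 e of charge at the transition state. Within partner B, the path goes from O8 with a charge of -0.38 e at the reactant end of the path to O8 with a charge of -0.54 e at the transition state. Within partner A, the atom that loses its hydrogen goes from B6 with a charge of -0.37 e at the reactant end of the path to B6 with a charge of -0.20 e at the transition state.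

How far has each bond come, and what kind of transition state is this? The path runs in one stage. On the side of the hydrogen from boron, H6-C3 has covered 39% of the way to its product bond order at the transition state, and B6-H6 has covered 42% of the way to its product bond order. On the side of the hydrogen from nitrogen, H1-O8 has covered 22% of the way to its product bond order, and H1-N1 has covered 22% of the way to its product bond order. Beside these four stand a bond order of 1.44 for C3-O8 and a bond order of 0.88 for B6-N1. On average the four forming and breaking bonds stand at 31% of their change in bond order. The blind forecast that the transition state would be central does not hold: this is an early transition state.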